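`C[C:8](C)=[O+:9][O-:7].CC(C)[OH:6]`

Two methyl groups sit on C8 of the carbonyl oxide `C[C:8](C)=[O+:9][O-:7]`, and an isopropyl group sits on O6 of the alcohol `CC(C)[OH:6]`, where H6 is the hydrogen of the hydroxyl group. On the other side of the step stands one molecule, `CC(C)[O:6][C:8](C)(C)[O:9][OH:7]`. As drawn, from left to right, this step is an addition of the O-H bond of a single water or alcohol molecule across a carbonyl oxide, computed in the gas phase. In the carbonyl oxide, C8 is joined to O9 by a double bond; O9 bears a formal positive charge and is singly bonded to the terminal oxygen O7, which bears a formal negative charge. The alcohol oxygen O6 is neutral, with two single bonds, one to H6 and one to the central carbon of the isopropyl group. On the product side, C8-O6 is a new bond and O7-H6 is a new bond, while O6-H6 is lost: H6 passes from O6 to O7. C8-O9 drops to a single bond. In the product, C8 carries four single bonds, to the two methyl carbons, O6 and O9, and neither O9 nor O7 bears a formal charge. One set of geometries, optimised at B3LYP-D3(BJ)/def2-SVP, serves both levels; by reaction energy is meant the difference between the separate, relaxed molecules of the two sides; electronic energies in the gas phase are used throughout. The reaction energy of this step is -36.4 kcal/mol at B3LYP/def2-SVP, -42.3 kcal/mol at B3LYP-D3(BJ)/def2-SVP: a shift of -5.9 kcal/mol. Over 95 counted steps of this class, the same change of level shifts the reaction energy by -4.5 kcal/mol in the median, by -6.9 kcal/mol to -2.8 kcal/mol in eight of ten; among those counted, this step lies inside that span. On a further step of the class, the class's rule gives that step's reaction energy at B3LYP-D3(BJ)/def2-SVP as the one at B3LYP/def2-SVP less 4.5 kcal/mol, with a margin of 2.4 kcal/mol, that span's farthest reach from its median; such a margin covers the move from one level to the other and says nothing of the error left at the second. On this step: -36.4 kcal/mol less 4.5 kcal/mol gives -40.9 kcal/mol; at B3LYP-D3(BJ)/def2-SVP the calculation gives -42.3 kcal/mol; the difference, 1.4 kcal/mol, is inside the margin.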